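What could the forecaster see, and what not? It had the two drawn structures, the bonds that change, the level and the medium. It had no number. I start from the same place.

The reactant is `O=CN1C[CH:8]([OH:2])[CH2:7]1`. A four-membered ring holds the nitrogen, two methylene carbons and C8. C8 bears the hydroxyl group, O2 with H2. The nitrogen bears a formyl group. The product is `O=CN(C[CH:8]=[O:2])[CH3:7]`. The ring is open. C7 is now a methyl carbon on nitrogen. C8 is an aldehyde carbon.

I commit to the bookkeeping. C7-H2 forms. O2-H2 breaks. C8-C7 breaks. O2-C8 rises to a double bond. The reacting atoms are H2, O2, C8 and C7, and they close a ring of four atoms at the saddle point.

Now the forecaster's line of thought. The forecaster reasoned that so tight a cycle of reacting atoms should be costly. It reasoned that opening the small ring should put the product below the reactant, which should pull the barrier down. The forecaster thought that the formyl-bearing nitrogen next to C7 would help somewhat as C7 gathers negative character. The forecaster concluded that the barrier should lie above ordinary pericyclic values yet below that of an acyclic four-centre elimination. The ring bond was expected to be largely broken at the saddle point, and the new bond to hydrogen was expected to be still long. The forecaster pictured the hydrogen roughly midway between oxygen and carbon. The forecaster argued that a mostly broken ring bond and a partly complete hydrogen transfer should place the transition state in the middle of the path.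

Now the geometry. I take the ring bond. It starts from a C8-C7 distance of 1.56 Å at the reactant end of the path. The optimised saddle point has a C8-C7 distance of 1.94 Å at the transition state. On this bond, the forecast of 2.05 Å for C8-C7 came out 0.11 Å too long, which counts as a hit.

Next the hydrogen. It leaves oxygen from an O2-H2 distance of 0.97 Å at the reactant end of the path, and the saddle point shows an O2-H2 distance of 1.31 Å at the transition state. On the carbon side I find a C7-H2 distance of 1.49 Å. The forecast of 1.38 Å for C7-H2 came out 0.11 Å too short, which counts as a hit.

How high is the climb? A convention is needed: the level is ωB97M-V/def2-TZVP//B3LYP-D3(BJ)/def2-SVP in the gas phase and the energies are given in electronic energy, unless something else is named; a barrier is counted from the minimum at the reactant end of the path. The calculation gives a barrier in electronic energy above the minimum at the reactant end of the path at ωB97M-V/def2-TZVP//B3LYP-D3(BJ)/def2-SVP in the gas phase that comes to 79.4 kcal/mol. For the height, the blind forecast of 52.0 kcal/mol for the barrier in electronic energy above the minimum at the reactant end of the path at ωB97M-V/def2-TZVP//B3LYP-D3(BJ)/def2-SVP in the gas phase came out 27.4 kcal/mol too low.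

How far have the bonds come? One more convention: by bond order is meant the Wiberg bond order in the IAO basis, by charge the IAO charge, at B3LYP-D3(BJ)/def2-SVP. In the calculation, O2-H2 has made 70% of its change in bond order at the transition state, and C8-C7 has made 53% of its change in bond order. For the new bond, C7-H2 has made 24% of its change in bond order. Over the set, the three forming and breaking bonds have made 49% of their change in bond order on average. As to where the saddle point lies, the blind forecast that the transition state would be central holds: the transition state is central.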